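I look at the reactant `N#CN(N)/C(N)=C\N` and the product `N#CC(N)/C(N)=N/N`, and I begin where the forecaster began. The forecaster thought of a cyano group that moves from nitrogen to carbon across a frame of three atoms. I keep that thought and check the drawings myself.

With labels the step is `N#[C:8][N:3](N)/[C:7](N)=[CH:6]\N>>N#[C:8][CH:6](N)/[C:7](N)=[N:3]/N`. In the reactant C8 is the cyano carbon and it is bonded to N3. N3 is bonded to C7, and C7 is double-bonded to C6. In the product C8 is bonded to C6. Between the two pictures N3-C8 breaks and C6-C8 forms. C6-C7 drops to a single bond. C7-N3 rises to a double bond. The reacting atoms N3, C7, C6 and C8 make a ring of four atoms at the transition state. That much I can read from the drawings.

Now the forecaster's reasoning. The forecaster argued that such a shift would normally be hard. It reasoned that the cyano carbon could bridge both termini while the cyano group takes up charge. The forecaster pictured the frame, with its amino groups, as able to bear positive charge. The transition state should then look like an ion pair, and that polar help should bring the barrier down. The forecaster thought that the loss of the old bond and a twist of the frame would keep some cost in place. From a bridging carbon shared evenly, both partial bonds should be long. The forecaster expected the forming bond to be the longer of the two, since carbon-carbon bonds are longer and the product side should be favoured. The forecaster judged that the bridged geometry would be balanced, so it guessed a central transition state.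

I turn to the geometry. The calculation gives lengths of 1.45 Å for N3-C8 and 2.00 Å for C6-C8 at the transition state. I want bond orders next, and I fix what they mean: charges are IAO charges and bond orders are Wiberg bond orders in the IAO basis, at B3LYP-D3(BJ)/def2-SVP on the data set's geometries. The calculation gives N3-C8 with a bond order of 0.91 at the transition state and C6-C8 with a bond order of 0.44. For the frame it gives C6-C7 with a bond order of 1.08 and C7-N3 with a bond order of 1.32. On how far each has come: N3-C8 has made 25% of its change in bond order, and C6-C8 has made 42% of its change in bond order. As an average, the two forming and breaking bonds have made 34% of their change in bond order on average. What of the ion pair? For the charges the calculation gives C8 with a charge of 0.12 e, C6 with a charge of -0.22 e and N3 with a charge of -0.05 e.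

Now I need energies. The convention: energies are given in electronic energy at B3LYP-D3/TZVP in the gas phase, unless something else is named, and a barrier is counted from the reactant as the data set optimised it on its own. The RGD1 data set reports no path followed from this saddle point at a DFT level; it assigned the saddle point to this reaction with a trained classifier; the energies, at B3LYP-D3/TZVP, are the set's own, and the bond orders and charges are ours, at B3LYP-D3(BJ)/def2-SVP on the set's geometries. The data set lists this step in the opposite direction: the side told here as the reactant is the one that it lists as the product, and the barrier told here is counted from the data set's own energies of the saddle point and of that side. How high is the climb? The calculation gives a barrier in electronic energy at B3LYP-D3/TZVP in the gas phase (above the reactant as the data set optimised it on its own) that comes to 44.1 kcal/mol. For the two sides it gives a -18.1 kcal/mol reaction energy in electronic energy at B3LYP-D3/TZVP in the gas phase (between the molecules of the two sides, each as the data set optimised it on its own). For the way back it gives a reverse barrier in electronic energy at B3LYP-D3/TZVP in the gas phase (above the product as the data set optimised it on its own) that comes to 62.2 kcal/mol.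

I go through the items one at a time. On the breaking bond: the blind forecast of 2.05 Å for N3-C8 at the transition state came out 0.60 Å too long. On the forming bond: the forecast of 2.15 Å for C6-C8 came out 0.15 Å too long, which counts as a hit. On the place of the transition state: the blind forecast that the transition state would be central does not hold: the transition state is early. On the barrier: the blind forecast of 29.0 kcal/mol for the barrier in electronic energy at B3LYP-D3/TZVP in the gas phase (above the reactant as the data set optimised it on its own) came out 15.1 kcal/mol too low.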